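Which bonds have to be made and broken in `CC(C)(C)/[C:2]([C:4](=[OH+])[CH:6]=[CH2:5])=[CH:1]\F>>CC(C)(C)[C:2]1=[C:4](O)[CH+:6][CH2:5][C@H:1]1F`, and what barrier does the calculation give for this step?

As drawn, from left to right, this step is a Nazarov cyclisation.

C5-C1 has to be made, and it is the one new bond of the step. No bond has to be broken outright: C5-C6 drops to a single bond, and C2-C1 drops to a single bond. C6-C4 is drawn as a single bond on both sides of the arrow.

The reactant is a cation: a ketone with its carbonyl carbon at C4 and a proton on the oxygen, so the formal positive charge stands on that oxygen. C4 has two carbon neighbours, and each of them belongs to a carbon-carbon double bond. On one side stands C6, which bears one hydrogen and is double-bonded to C5, a terminal methylene end. On the other side stands C2, which bears a tert-butyl group and is double-bonded to C1. C1 bears one hydrogen and one fluorine. The atoms that have to join are therefore C5 and C1, the two ends of the chain C5, C6, C4, C2, C1, with C4 in the middle of its five carbons.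

Joining C5 to C1 closes a five-membered carbocycle. New in the product are that ring, a ring double bond between the carbons bearing the tert-butyl and hydroxyl groups, a hydroxyl group in place of the protonated carbonyl, the formal positive charge on C6, and a drawn stereocentre at C1, which keeps its fluorine and hydrogen.

Counted from the reactant at its lowest located minimum: electronic energies, gas phase, geometries from B3LYP-D3(BJ)/def2-SVP throughout.

This step's barrier reads 15.9 kcal/mol at B3LYP-D3(BJ)/def2-SVP and 14.9 kcal/mol at B3LYP-D3(BJ)/def2-TZVP, a move by -1.0 kcal/mol.

Eight of ten of the 130 steps of its class computed alike show a move between -1.5 kcal/mol and +0.2 kcal/mol, with a median of -0.4 kcal/mol: this step lies inside that span.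

Between B3LYP-D3(BJ)/def2-SVP and B3LYP-D3(BJ)/def2-TZVP the class's median move is small, -0.4 kcal/mol: on a next step of this class computed alike it is the allowance that counts: 1.1 kcal/mol around the barrier at B3LYP-D3(BJ)/def2-SVP with the median added, as in eight of ten or more of these steps.

For this step the sum is 15.5 kcal/mol and the barrier at B3LYP-D3(BJ)/def2-TZVP 14.9 kcal/mol: 0.6 kcal/mol apart, within the allowance; without the median added the miss is 1.0 kcal/mol; this step is one of the 130 steps counted.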